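Bonds change only around one copper centre in this step: `[CuH:3]<-1(<-[CH2:1]=[CH:4]1CC1=C([C@@H](OC([C@H]2C(C)([C@H]2C=C(C)C)C)=O)CC1=O)C)<-[C]1N(CCN1c1c(cc(C)cc1C)C)c1c(C)cc(cc1C)C>>[Cu:3]([CH2:1][CH2:4]CC1C(=O)C[C@@H](C=1C)OC(=O)[C@@H]1[C@@H](C1(C)C)C=C(C)C)<-[C]1N(c2c(cc(cc2C)C)C)CCN1c1c(C)cc(cc1C)C`. By the drawing, C4-H3 forms, and Cu3-H3 and Cu3-C4 break. The drawing shows an insertion of an alkene into a copper-hydrogen bond that leaves copper on the end carbon. An arrow in the drawing shows a ligand atom that lends electrons to the metal, and neighbouring carbons with arrows are held side-on as one unit. Read in this way, the start has H3 on Cu3, and the alkene C1-C4 is held side-on as one unit. The ligands of Cu3 at the start include a dimesityl imidazolidinylidene carbene. The carbene carbon stays on Cu3 in both drawings, with a trimethylphenyl group on each ring nitrogen. The alkene is the terminal unit of a side chain: C4 carries a methylene group, and that group leads to a cyclopentenone ring with a methyl group on its ring alkene. The same ring bears an ester, whose acid part is a dimethylcyclopropane ring with a methylpropenyl group. The ester and the rings of the side chain keep their bonds in both drawings. OrbMol v2 (a neural network potential) yielded energies and structures; the potential was trained to reproduce ωB97M-V/def2-TZVPD, and geometries and energies carry a correction from a small network, which learned at that level from related steps but from none that leave copper on the end carbon.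

The drawing leaves several matters open. Which way round does the alkene add to the copper-hydrogen unit? The direction of addition was set by the drawing and not chosen by the calculation, and the direction that puts Cu3 on C4 is not part of this account. Does any other group of the molecule take part? No other reactive group of the molecule was tried. Which spin state applies to the complex? All three points were calculated with paired spins, as a singlet.

How far has H3 travelled at the saddle point? Before the step Cu3-H3 is 1.58 Å, at the transition state 1.61 Å. C4-H3 is 1.62 Å at the saddle. What becomes of the side-on hold on the alkene? Cu3-C4 is 2.08 Å before the step and 2.02 Å in the transition state. C4-C1 passes from 1.38 Å before the step to 1.45 Å at the saddle point. What can be said of the geometry after the step? No bond lengths are quoted for the end, as too few were checked.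

How much energy separates the three points? The measure is gas-phase electronic energy, from the first minimum. The path from the start passes through a saddle point 13.0 kcal/mol above the start. A single starting conformer lies behind the barrier. The step ends 20.8 kcal/mol below its start, and the same profile gives 33.8 kcal/mol for the reverse step. Zero-point energy is not part of the electronic energies, and a hydrogen moves in this step.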